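What is meant by the barrier of the step `c1c(sc2[n:9]cc(c(-c3ccc(cc3)C)c12)[C@H](C(=O)O)OC(C)(C)C)C.[CH3:3][Br:7]>>c1(-c2c3c(sc(C)c3)[n+:9](cc2[C@@H](OC(C)(C)C)C(=O)O)[CH3:3])ccc(cc1)C.[Br-:7]`, and which numbers can it take?

N9-C3 forms and C3-Br7 breaks. N9 is the ring nitrogen of the substrate, with no formal charge there and a formal positive charge in the product. C3 is the methyl carbon of the bromomethane, and Br7 appears as bromide among the products. All other bonds of the substrate are the same on both sides of the arrow. The change drawn is a halide displacement at carbon by the ring nitrogen of a pyridine-type ring.

One saddle point belongs to this step, yet its height can be quoted in several ways. How high is it? In which kind of energy is the height told? From which zero is it counted?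

The neural network potential OrbMol v2 provided both geometries and energies. For a first number, counting starts at the separated molecules, in gas-phase electronic energy, save where noted. This step has a 27.2 kcal/mol barrier above the separated molecules, in electronic energy. A single starting conformer underlies the barrier.

Now the kind of energy, from the bare electronic energy to the free energy. The low modes in that free energy are treated after Grimme: the entropy of each vibration lies between that of a harmonic oscillator and that of a free rotor, closer to the rotor the softer the vibration, while zero-point energy and enthalpy stay harmonic. In free energy (low modes treated after Grimme, 298 K, 1 atm), the barrier counted from the separate molecules is 12.2 kcal/mol higher than in electronic energy. The step then has a 39.4 kcal/mol barrier above the separated molecules, in free energy.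

For two partners there are two zeros to choose from: the separate molecules, and the pair that the two partners form. The step also has a 30.2 kcal/mol barrier above the partners' complex, in electronic energy. Counting from the partners' complex instead of the separated molecules adds 3.0 kcal/mol to the electronic barrier. Back in free energy, this step has a 33.2 kcal/mol barrier above the complex of the two partners, in free energy. The potential approximates ωB97M-V in def2-TZVPD.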